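Let us begin with the reaction as drawn, and you read the structures with me: `O=C1CC[N+:1](=[CH2:8])[N-:7]1.COB(OC)[C:4]#[CH:2]>>COB(OC)[C:4]1=[CH:2][N:7]2C(=O)CC[N:1]2[CH2:8]1`. The first molecule is built on a five-membered ring with a carbonyl group in it. In that molecule, N7 carries the negative formal charge and sits right next to the carbonyl carbon. Its neighbour N1 carries the positive formal charge and a double bond to the methylene carbon C8. In the second molecule, C4 carries the boron atom with its two methoxy groups, and C2, at the other end of the triple bond, carries one hydrogen.

What has to change? Two bonds form, C8-C4 and N7-C2. C8-N1 drops to a single bond, and C4-C2 drops to a double bond. The step drawn here, read from left to right, is a 1,3-dipolar cycloaddition of an azomethine imine to an alkyne.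

So how high is the barrier of this step? And when one saddle point can be quoted as several numbers, which of them are you being given? We fix one convention: the setting, unless another is named: electronic energy, ωB97M-V/def2-TZVP//B3LYP-D3(BJ)/def2-SVP, the gas phase; a barrier is measured from the separated molecules. The calculation places the saddle point at a barrier of 6.5 kcal/mol above the separated molecules, in electronic energy at ωB97M-V/def2-TZVP//B3LYP-D3(BJ)/def2-SVP in the gas phase.

Now walk through the kinds of energy, one at a time. With the zero-point term in, you have a barrier of 7.7 kcal/mol above the separated molecules, in electronic energy with zero-point energy at ωB97M-V/def2-TZVP//B3LYP-D3(BJ)/def2-SVP in the gas phase. What is the enthalpy of activation? It is the heat taken up at constant pressure in carrying the reactants to the transition state. Its value here is a barrier of 7.3 kcal/mol above the separated molecules, in enthalpy at ωB97M-V/def2-TZVP//B3LYP-D3(BJ)/def2-SVP in the gas phase.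

And free energy? The next entry is a barrier of 20.0 kcal/mol above the separated molecules, in free energy (harmonic, 1 atm) at ωB97M-V/def2-TZVP//B3LYP-D3(BJ)/def2-SVP in the gas phase. The treatment of the low modes brings us to a barrier of 21.2 kcal/mol above the separated molecules, in free energy (low modes after Grimme, 1 atm) at ωB97M-V/def2-TZVP//B3LYP-D3(BJ)/def2-SVP in the gas phase. Then you turn to the standard state, which gives a barrier of 18.1 kcal/mol above the separated molecules, in free energy (harmonic, 1 M) at ωB97M-V/def2-TZVP//B3LYP-D3(BJ)/def2-SVP in the gas phase. With both changes in place, you arrive at a barrier of 19.3 kcal/mol above the separated molecules, in free energy (low modes after Grimme, 1 M) at ωB97M-V/def2-TZVP//B3LYP-D3(BJ)/def2-SVP in the gas phase.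

From where do you start the count? Up to now, you have started from the separated molecules. The two partners also form a complex, and from that minimum the calculation yields a barrier of 15.5 kcal/mol above the complex of the two partners, in electronic energy at ωB97M-V/def2-TZVP//B3LYP-D3(BJ)/def2-SVP in the gas phase. In free energy, the same zero gives a barrier of 16.9 kcal/mol above the complex of the two partners, in free energy (low modes after Grimme, 1 atm) at ωB97M-V/def2-TZVP//B3LYP-D3(BJ)/def2-SVP in the gas phase. How far apart do the two zeros lie? Counted from the complex of the two partners the barrier in electronic energy at B3LYP-D3(BJ)/def2-SVP in the gas phase is 10.9 kcal/mol higher than counted from the separated molecules. One caution: in a basis of this size each partner borrows the other's basis functions once the two are close, which lowers the complex and the transition state by a few kcal/mol against the separated molecules (basis-set superposition).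

Where does the step lead? The path has a reaction energy of -47.9 kcal/mol between the minima at the two ends of the path, in electronic energy at B3LYP-D3(BJ)/def2-SVP in the gas phase. It also has a reaction energy of -47.2 kcal/mol between the minima at the two ends of the path, in electronic energy at ωB97M-V/def2-TZVP//B3LYP-D3(BJ)/def2-SVP in the gas phase.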